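The structures of `[H]/N=[CH:3]/[N+:7](=[CH:5]/C)[CH-:9]C>>[H]/N=[CH:3]/[CH:9](C)/[N:7]=[CH:5]\C` place one methyl group and one hydrogen on C9, and one hydrogen and a doubly bonded N-H nitrogen on C3, while N7 between them also carries C5, which bears the second methyl group and a hydrogen. The class of this step gathers steps that start from one molecule, drawn from a public data set and recomputed alike, in each of which, as here, a carbon-carbon bond forms and a carbon-nitrogen bond breaks. For the class it counts which bonds change and which of them share an atom, nothing else in the molecule; no member has more than 10 non-hydrogen atoms. The reactant is an open-chain azomethine ylide: N7 bears a formal positive charge, C9 bears a formal negative charge, and N7 is bonded to all three carbons, C3, C5 and C9. C5 is joined to N7 by a double bond, and C3 is joined to it by a single bond. Between reactant and product, C9-C3 forms and C3-N7 breaks. These two bonds share C3, and the atoms at their other ends, C9 and N7, are bonded to each other, so C3 passes from N7 to the neighbouring carbon C9. What is new in the product is the C9-C3 bond: C9 now bears four substituents, namely C3, N7, the methyl group and a hydrogen, and N7 is bonded to two carbons, with neither atom carrying a formal charge.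

Both barriers are electronic energies in the gas phase, counted from the minimum at the reactant end of the path, on geometries from B3LYP-D3(BJ)/def2-SVP. Between M06-2X/def2-TZVP and ωB97M-V/def2-TZVP this step's barrier moves by +0.5 kcal/mol: from 21.4 kcal/mol to 21.9 kcal/mol. For that change the class's median is -0.4 kcal/mol over 155 steps computed alike; eight of ten lie between -1.3 kcal/mol and +1.2 kcal/mol; this step lies inside that span. The class's median move is small, -0.4 kcal/mol, so it is the allowance that counts; what carries over to a next step computed alike is the barrier at M06-2X/def2-TZVP plus the class's median, with an allowance of 1.6 kcal/mol, as an estimate of the barrier at ωB97M-V/def2-TZVP: eight of ten or more of the counted steps lay inside. Taken as it is, this step's barrier at M06-2X/def2-TZVP misses the one at ωB97M-V/def2-TZVP by 0.5 kcal/mol; with the median added the sum reads 21.0 kcal/mol and misses by 0.9 kcal/mol: within the allowance; on this step the median added makes the miss larger, not smaller. This step is itself among the 155 steps counted.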